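`C[C:4](C)([C:7]#[CH:1])[O:3][S@:8](=O)c1ccc(C(F)(F)F)cc1`

The bonds to account for are C1-S8, which has to form, and C4-O3, which has to break, in `C[C:4](C)([C:7]#[CH:1])[O:3][S@:8](=O)c1ccc(C(F)(F)F)cc1>>C[C:4](C)=[C:7]=[CH:1][S:8](=O)(c1ccc(C(F)(F)F)cc1)=[O:3]`. As drawn, from left to right, this step is a [2,3] rearrangement of a propargyl sulfinate to an allenyl sulfone.

A sceptic reads the drawing before asking anything of the calculation. C4 carries two methyl groups, O3 and C7. C1 is the terminal alkyne carbon and bears one hydrogen. S8 carries O3, another oxygen and an aryl ring with a trifluoromethyl group. O3 stays on S8 in the product. As drawn, C1-C7 drops to a double bond, C7-C4 rises to a double bond and O3-S8 rises to a double bond.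

The drawing leaves several things open. Is there an intermediate between the two ends, or a single passage? Which of the two bonds moves first? What happens to the charges on C4, O3 and S8?

For what comes next, the bond orders are of Wiberg's kind, in the IAO basis and the charges are IAO charges. In the calculation, the path has a single stage. At the saddle point, the reacting atoms C1, C7, C4, O3 and S8 form a ring of five atoms. How long are the two bonds there? The optimised structure has 2.39 Å for C1-S8 and 1.95 Å for C4-O3 at the transition state. For comparison, the breaking bond starts from C4-O3 at 1.45 Å at the reactant end of the path, and the forming bond ends at C1-S8 at 1.80 Å at the product end of the path.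

Length alone does not say how far each bond has come, so what does the bond order say? C4-O3 stands at 55% of its change in bond order at the transition state, and C1-S8 stands at 35% of its change in bond order. As for the sequence, along the path C4-O3 changes before C1-S8. Where does this place the saddle point between the two ends? On average the two forming and breaking bonds stand at 45% of their change in bond order at the transition state, and the saddle point is central. The bonds that only change order need checking too: the same structure has a C7-C4 bond order of 1.30 at the transition state, an O3-S8 bond order of 0.97 and a C1-C7 bond order of 2.44.

Does the charge on C4 move as C4-O3 stretches? The calculation places 0.23 e on C4 at the reactant end of the path and 0.21 e on C4 at the transition state. What of the oxygen? O3 has -0.57 e on O3 at the reactant end of the path and -0.74 e on O3 at the transition state. Then, at the other end of the O3-S8 bond, come 1.24 e on S8 at the reactant end of the path and 1.47 e on S8 at the transition state.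

How high is the climb? Unless the sentence names something else, read every energy as electronic energy at B3LYP-D3(BJ)/def2-SVP in the gas phase and every barrier as measured from the minimum at the reactant end of the path. On that footing, keeping the structures of the saddle point and of the minima on both sides as B3LYP-D3(BJ)/def2-SVP gave them, the barrier in electronic energy above the minimum at the reactant end of the path in the gas phase is 29.8 kcal/mol at B3LYP-D3(BJ)/def2-SVP, 23.3 kcal/mol at B3LYP-D3(BJ)/def2-TZVP, 30.3 kcal/mol at ωB97M-V/def2-TZVP and 29.1 kcal/mol at ωB97X-D/def2-TZVP. Does a continuum medium alter the count? The barrier, counted from the reactant at its lowest located minimum, falls by 1.6 kcal/mol on the way from the gas phase into the SMD (solvation model based on density) continuum model of acetonitrile, at B3LYP-D3(BJ)/def2-SVP, in electronic energy.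

Where does the step end? It closes with a -1.7 kcal/mol reaction energy at B3LYP-D3(BJ)/def2-SVP in the gas phase, in electronic energy, between the minima at the two ends of the path. A basis as small as def2-SVP describes oxidised sulfur poorly. This step's reaction energy is better taken from ωB97M-V/def2-TZVP, which on the same geometries gives -13.3 kcal/mol.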